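Look at what sits on the reacting atoms in `C/[CH:7]=[CH:6]/[CH2:5][CH2:1]/[CH:8]=[CH:4]/Oc1ccccc1>>C[C@@H:7]([CH:6]=[CH2:5])[C@H:4](Oc1ccccc1)[CH:8]=[CH2:1]`. A methyl group sits on C7, a phenoxy group sits on C4, and C5 and C1 are two methylene carbons joined to each other. What has to change? C7-C4 forms and C5-C1 breaks. C6-C5 and C1-C8 each rise to a double bond, while C7-C6 and C8-C4 each drop to a single bond.

The step drawn here, read from left to right, is a Cope rearrangement.

At the transition state the reacting atoms form a ring of six atoms, and its shape is a boat.

How high should the climb be? The forecaster pictured one concerted shift with no ionic intermediate. It reasoned that the cost of moving the electrons should set the barrier. The methyl and phenoxy groups at the two ends should ease that cost somewhat. The forecaster expected the boat to lie above a chair path.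

And where should the step end? The forecaster reasoned that trading two internal double bonds for two terminal vinyl groups should cost energy. It judged that the new C7-C4 bond should join two substituted centres at a price. It expected the oxygen to lose some conjugation with the double bond. The forecaster concluded that the product should lie above the reactant.

Now for the numbers. The setting, unless another is named: electronic energy, ωB97M-V/def2-TZVP//B3LYP-D3(BJ)/def2-SVP, the gas phase, with a barrier measured from the reactant at its lowest located minimum.

The saddle point stands at a barrier that comes to 50.1 kcal/mol above the reactant at its lowest located minimum, in electronic energy at ωB97M-V/def2-TZVP//B3LYP-D3(BJ)/def2-SVP in the gas phase.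

The blind forecast of 36.0 kcal/mol for the barrier in electronic energy above the reactant at its lowest located minimum at ωB97M-V/def2-TZVP//B3LYP-D3(BJ)/def2-SVP in the gas phase came out 14.1 kcal/mol too low.

What happens with zero-point energy? You arrive at a barrier that comes to 48.7 kcal/mol above the reactant at its lowest located minimum, in electronic energy with zero-point energy at ωB97M-V/def2-TZVP//B3LYP-D3(BJ)/def2-SVP in the gas phase.

The enthalpy of activation is the enthalpy of the transition state minus the enthalpy of the reactant.

Here the calculation has a barrier that comes to 48.2 kcal/mol above the reactant at its lowest located minimum, in enthalpy at ωB97M-V/def2-TZVP//B3LYP-D3(BJ)/def2-SVP in the gas phase.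

And free energy? The harmonic treatment yields a barrier that comes to 50.3 kcal/mol above the reactant at its lowest located minimum, in free energy (harmonic, 1 atm) at ωB97M-V/def2-TZVP//B3LYP-D3(BJ)/def2-SVP in the gas phase. Its companion in the other standard state is a barrier that comes to 50.3 kcal/mol above the reactant at its lowest located minimum, in free energy (harmonic, 1 M) at ωB97M-V/def2-TZVP//B3LYP-D3(BJ)/def2-SVP in the gas phase. Treating the low modes after Grimme, you reach a barrier that comes to 49.7 kcal/mol above the reactant at its lowest located minimum, in free energy (low modes after Grimme, 1 atm) at ωB97M-V/def2-TZVP//B3LYP-D3(BJ)/def2-SVP in the gas phase. The other standard state then shows a barrier that comes to 49.7 kcal/mol above the reactant at its lowest located minimum, in free energy (low modes after Grimme, 1 M) at ωB97M-V/def2-TZVP//B3LYP-D3(BJ)/def2-SVP in the gas phase.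

From where do you count? So far the zero was the reactant at its lowest located minimum. The reactant end of the path has a minimum of its own, and from there you find a barrier that comes to 47.9 kcal/mol above the minimum at the reactant end of the path, in electronic energy at ωB97M-V/def2-TZVP//B3LYP-D3(BJ)/def2-SVP in the gas phase.

Where does the step lead? The path closes with a reaction energy of 0.1 kcal/mol between the minima at the two ends of the path, in electronic energy at ωB97M-V/def2-TZVP//B3LYP-D3(BJ)/def2-SVP in the gas phase. The geometry level has a reaction energy of 2.0 kcal/mol between the minima at the two ends of the path, in electronic energy at B3LYP-D3(BJ)/def2-SVP in the gas phase. The step also shows a reaction energy of 2.4 kcal/mol between the reactant and the product, each at its lowest located minimum, in electronic energy at ωB97M-V/def2-TZVP//B3LYP-D3(BJ)/def2-SVP in the gas phase.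

On the reaction energy, the blind forecast of 5.0 kcal/mol for the reaction energy in electronic energy between the reactant and the product, each at its lowest located minimum at ωB97M-V/def2-TZVP//B3LYP-D3(BJ)/def2-SVP in the gas phase came out 2.6 kcal/mol too high.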